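A: Start with the ring as drawn, `C[C@@H:7]1[C:6](c2ccc(Cl)cc2)=[CH:4][CH2:2][S:5]1(=O)=O`. It has five atoms, four carbons and one sulfur, and the sulfur carries two oxygens.

B: What sits on the carbons next to the sulfur?

A: C7 carries a methyl group and one hydrogen, and C2 is a plain methylene. Between them, C6 bears the chlorophenyl group and is double-bonded to C4, which carries one hydrogen.

B: And what has to change?

A: C7-S5 breaks and C2-S5 breaks, and the sulfur leaves with its two oxygens as `O=S=O`. C7-C6 rises to a double bond, C4-C2 rises to a double bond, and C6-C4 drops to a single bond. The Z-alkene path runs `C[C@@H:7]1[C:6](c2ccc(Cl)cc2)=[CH:4][CH2:2][S:5]1(=O)=O>>C/[CH:7]=[C:6](\c1ccc(Cl)cc1)[CH:4]=[CH2:2].O=[S:5]=O`.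

B: Both paths change those same bonds. Where is the fork?

A: The fork lies at the C7-C6 double bond of the product. The Z-alkene path ends in the diene `C=C/C(=C/C)c1ccc(Cl)cc1`, and the E-alkene path ends in the diene `C=C/C(=C\C)c1ccc(Cl)cc1`.

B: What would one expect from the structures alone?

A: The forecaster reasoned that the methyl group on C7 would swing either outward or inward as the ring opened. It reasoned that the outward turn would give the Z-alkene with the methyl cis to the aryl group. It reasoned that the inward turn would give the E-alkene.

B: And the cost of each turn?

A: The forecaster expected that an inward methyl would be pressed against the inward hydrogen on C2 and the departing sulfur dioxide. It judged that this would be the larger penalty. The forecaster thought that the outward methyl would pay for its place beside the aryl group late in the product. It thought that the aryl group could still rotate at the transition state to relieve that cost. The forecaster expected that the Z-alkene path would have the lower barrier. It reasoned that the aryl neighbour would eat into that preference and shrink the gap.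

B: What of the two barriers?

A: What follows is electronic energy at ωB97M-V/def2-TZVP on geometries from B3LYP-D3(BJ)/def2-SVP in the gas phase wherever nothing else is named, with each barrier counted from the reactant at its lowest located minimum. On the two barriers, the blind forecast that the Z-alkene path would have the lower barrier holds: the barrier in electronic energy above the reactant at its lowest located minimum at ωB97M-V/def2-TZVP//B3LYP-D3(BJ)/def2-SVP in the gas phase on the E-alkene path, 38.3 kcal/mol, is higher than that on the Z-alkene path, 32.7 kcal/mol. The blind forecast of 1.5 kcal/mol for the gap by which the Z-alkene path would lie below the other, both barriers taken in electronic energy above the reactant at its lowest located minimum at ωB97M-V/def2-TZVP//B3LYP-D3(BJ)/def2-SVP in the gas phase, came out 4.1 kcal/mol too small.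

B: So where does the pair stand?

A: The Z-alkene path is favoured over the E-alkene path, of the paths computed. In numbers, the barrier in electronic energy above the reactant at its lowest located minimum at ωB97M-V/def2-TZVP//B3LYP-D3(BJ)/def2-SVP in the gas phase of the Z-alkene path lies 5.6 kcal/mol below that of the E-alkene path.

B: Now the transition states. How far has each one come?

A: For the terms used from here on, by bond order is meant the Wiberg bond order in the IAO basis, by charge the IAO charge, at B3LYP-D3(BJ)/def2-SVP. On position along the path, the transition state is central in both paths.

B: Do the two breaking bonds keep pace with each other on each path?

A: The synchronicity at the E-alkene transition state, 0.80, is smaller than that at the Z-alkene transition state, 0.89. On the E-alkene path, at the E-alkene transition state, C2-S5 is further along than C7-S5.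

B: What do the two paths share at that point?

A: The two paths are about the same in the mean share of their change in bond order that the two breaking bonds have made and the charge on C7, all at the transition state.

B: Then look at the sulfur and at the methylene carbon. What do their charges show?

A: The charge on S5 at the E-alkene transition state, 1.49 e, is more negative than that at the Z-alkene transition state, 1.52 e. At C2 the calculation has a charge of -0.29 e on C2 at the E-alkene transition state, beside a charge of -0.31 e on C2 at the Z-alkene transition state.

B: What about the products, once the diene and the sulfur dioxide have separated?

A: The reaction energy in electronic energy between the separate, relaxed molecules of the two sides at ωB97M-V/def2-TZVP//B3LYP-D3(BJ)/def2-SVP in the gas phase on the Z-alkene path, 18.2 kcal/mol, is lower than that on the E-alkene path, 19.7 kcal/mol.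

B: And the two barriers at the level that supplied the geometries?

A: The barrier in electronic energy above the reactant at its lowest located minimum at B3LYP-D3(BJ)/def2-SVP in the gas phase on the E-alkene path, 23.7 kcal/mol, is higher than that on the Z-alkene path, 20.2 kcal/mol.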